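Take the reaction as drawn: `C1[C@@]2([C@H]([C@](C)(O)CC[C@H]2C(C)(C)CC1)Cc1[c:5]c(OC[CH:8]=[CH2:1])cc(O)c1)C>>[CH2:1][C@@H:8]1COc2cc(O)cc([c:5]12)C[C@H]1[C@@](C)(CC[C@@H]2[C@]1(C)CCCC2(C)C)O`. Now look at C5 on the left side. It is a carbon of the benzene ring, it carries the radical, and it bears no hydrogen. What are its neighbours? One ring neighbour of C5 bears the ether oxygen of the allyl group; the other bears the methylene link to the bicyclic part with its tertiary alcohol. The hydroxyl group of the benzene ring sits on neither neighbour. From the ether oxygen, the chain runs through a methylene group to C8, and C8 is doubly bonded to the terminal carbon C1.

As drawn, the step is an attack of an aryl radical on an allyl group that makes a five-membered ring.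

What has to change? C8-C5 forms, and C1-C8 drops to a single bond. On the right side, the radical sits on C1. C8 now carries four different groups, so the product has a new stereocentre.

Two questions are open for you. How close are C5 and C8 at the transition state? And what has happened to the length of C1-C8 there? The transition state has a C8-C5 distance of 2.31 Å at the transition state and C1-C8 at 1.34 Å at the saddle. Set that beside the reactant, which has a C1-C8 distance of 1.32 Å at the reactant end of the path. In the product you find C8-C5 measuring 1.53 Å in the path's last minimum and C1-C8 at 1.48 Å at the path's product end.

How high does the barrier lie? For the energies, counting starts at the minimum on the reactant side, with gas-phase free energy (low modes after Grimme, 298 K, 1 atm). The origin of both energies and geometries is OrbMol v2 (a neural network potential). The calculation gives this step a 4.2 kcal/mol barrier. And where does the step come out? It comes with a -31.0 kcal/mol reaction energy, from the first minimum to the last. A single initial conformer stands behind the barrier. The potential approximates ωB97M-V/def2-TZVPD.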